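What exactly is "the barrier" of this step, and how high is it?

Start with what sits where in the drawing: `CC(=O)[CH:9]=[N+:2]=[N-:5].C[C:1](C1CCC1)=[CH2:3]>>CC(=O)[C@H:9]1[N:2]=[N:5][CH2:3][C@:1]1(C)C1CCC1`. C9 carries an acetyl group and one hydrogen, and it is the carbon end of the diazo unit, with N5 as the terminal nitrogen. On the alkene, C1 carries a methyl group and a cyclobutyl group, and C3 is a methylene end.

As drawn, from left to right, this step is a 1,3-dipolar cycloaddition of a diazo compound to an alkene.

C9-C1 forms and N5-C3 forms. C1-C3 drops to a single bond, and C9-N2 drops to a single bond. The product `CC(=O)[C@H:9]1[N:2]=[N:5][CH2:3][C@:1]1(C)C1CCC1` holds a ring of five atoms. At the transition state the reacting atoms form a ring of five atoms, and the carbonyl group on C9 is s-trans.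

What would one predict from the structures alone? The forecaster reasoned that the acetyl group would lower the energy of the dipole. It expected C1 to be the more electron-rich carbon, which is probably mistaken, as the alkyl groups on C1 push the alkene's pi density towards C3. It thought that building a quaternary centre at C1 would cost energy in the transition state. It expected N5 to reach C3 without difficulty. For the energy of the whole step, the forecaster reasoned that trading two pi bonds for two sigma bonds would be strongly favourable. It expected the lost stabilisation of the diazo carbon to eat into that gain. The new quaternary centre beside a tertiary one should eat into it as well.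

Now for the number itself. For everything that comes next, unless something else is named, an energy here is an electronic energy at ωB97M-V/def2-TZVP on geometries from B3LYP-D3(BJ)/def2-SVP in the gas phase and a barrier is counted from the separated molecules. The climb to the saddle point comes out as a 21.1 kcal/mol barrier at ωB97M-V/def2-TZVP//B3LYP-D3(BJ)/def2-SVP in the gas phase, in electronic energy, above the separated molecules. On that height, the blind forecast of 20.0 kcal/mol for the barrier in electronic energy above the separated molecules at ωB97M-V/def2-TZVP//B3LYP-D3(BJ)/def2-SVP in the gas phase proved 1.1 kcal/mol too low, which counts as a hit.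

One saddle point can be quoted as several correct numbers. Keeping the structures of the saddle point and of the minima on both sides as B3LYP-D3(BJ)/def2-SVP gave them, the barrier in electronic energy above the separated molecules in the gas phase is 16.3 kcal/mol at B3LYP-D3(BJ)/def2-SVP, 20.0 kcal/mol at B3LYP-D3(BJ)/def2-TZVP, 18.9 kcal/mol at PBE0-D3(BJ)/def2-TZVP and 21.1 kcal/mol at ωB97M-V/def2-TZVP. Two shifts belong beside that comparison. First, set against B3LYP-D3(BJ)/def2-SVP, B3LYP-D3(BJ)/def2-TZVP//B3LYP-D3(BJ)/def2-SVP raises the barrier, counted from the separated molecules, by 3.7 kcal/mol; both barriers are in electronic energy in the gas phase. Second, set against B3LYP-D3(BJ)/def2-SVP, PBE0-D3(BJ)/def2-TZVP//B3LYP-D3(BJ)/def2-SVP raises the barrier, counted from the separated molecules, by 2.6 kcal/mol; both barriers are in electronic energy in the gas phase.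

Last comes the question of where the step leads. The step has a reaction energy of -24.4 kcal/mol at ωB97M-V/def2-TZVP//B3LYP-D3(BJ)/def2-SVP in the gas phase, in electronic energy, between the minima at the two ends of the path. It also has a reaction energy of -16.4 kcal/mol at B3LYP-D3(BJ)/def2-SVP in the gas phase, in electronic energy, between the minima at the two ends of the path. The calculation adds a reaction energy of -30.6 kcal/mol at ωB97M-V/def2-TZVP//B3LYP-D3(BJ)/def2-SVP in the gas phase, in electronic energy, between the separate, relaxed molecules of the two sides. The blind forecast of -35.0 kcal/mol for the reaction energy in electronic energy between the separate, relaxed molecules of the two sides at ωB97M-V/def2-TZVP//B3LYP-D3(BJ)/def2-SVP in the gas phase proved 4.4 kcal/mol too low.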